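`N#CC/[CH:7]=[CH:8]/[CH2:3][B:2](Cl)Cl>>N#CC[C@H:7]([CH:8]=[CH2:3])[B:2](Cl)Cl`

`CC(C)O/[CH:7]=[CH:8]/[CH2:3][B:2](Cl)Cl>>CC(C)O[C@@H:7]([CH:8]=[CH2:3])[B:2](Cl)Cl`

Each of the two reactions drawn here, read from left to right, is a 1,3-borotropic shift of an allylboron compound.

Both reactions start from the same frame: a three-carbon chain, C3, C8 and C7, with a boron atom, B2, on its C3 end and two chlorines on that boron. C3 is a methylene carbon, C8 and C7 each carry one hydrogen, and the double bond between C8 and C7 is drawn trans. The drawn changes are the same in the cyanomethyl member and the isopropoxy member: the B2-C7 bond forms and the B2-C3 bond breaks, so the boron ends up on the other end of the chain. C3-C8 rises to a double bond and C8-C7 drops to a single bond.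

The one group that differs stands on C7. In the cyanomethyl member it is a methylene carbon bearing a cyano group, joined to C7 through that carbon. In the isopropoxy member it is an isopropyl group joined to C7 through an oxygen. Either way, the group sits directly on an atom that gains a bond to boron. In each product, C7 carries B2, one hydrogen, the varied group and a vinyl group made of C8 and C3, with C3 as its terminal methylene.

Each structure is the one optimised at B3LYP-D3(BJ)/def2-SVP, whatever the level of its energy; the zero of both barriers is the reactant at its lowest located minimum; two barriers that lie 1.0 kcal/mol or less apart count as too close to call; the kind of energy and the medium stay the same throughout: electronic energy, in the gas phase.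

For the cyanomethyl member the barrier at B3LYP/def2-SVP is 27.1 kcal/mol, for the isopropoxy member it is 31.5 kcal/mol, a gap of 4.4 kcal/mol with the cyanomethyl member as the lower.

At B3LYP-D3(BJ)/def2-SVP, the cyanomethyl member has a barrier of 24.7 kcal/mol and the isopropoxy member one of 29.4 kcal/mol; between the two lies a gap of 4.7 kcal/mol, the cyanomethyl member being the lower.

The change from B3LYP/def2-SVP to B3LYP-D3(BJ)/def2-SVP moves the cyanomethyl member's barrier by -2.4 kcal/mol and the isopropoxy member's by -2.1 kcal/mol; the gap, the isopropoxy member's barrier less the cyanomethyl member's, goes from +4.4 kcal/mol to +4.7 kcal/mol: a move of 0.3 kcal/mol.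

With 130 pairs of 95 reactions of this class counted, the sizes of the moves have these medians: 2.5 kcal/mol for a barrier, 0.6 kcal/mol for a gap; for eight of ten gaps the move is 1.1 kcal/mol or less; where the gap is called at B3LYP/def2-SVP, in 90 pairs, the order holds at B3LYP-D3(BJ)/def2-SVP in 83, turns in none and is too close to call in 7; this pair is among those counted.

As for a further pair of this class, the gap at B3LYP/def2-SVP stands for the gap at B3LYP-D3(BJ)/def2-SVP, give or take 1.1 kcal/mol in eight cases of ten; the barriers themselves move at least twice as far: 2.5 kcal/mol in the median against 0.6 kcal/mol; the 1.1 kcal/mol comes from the spread of the gaps' moves and says nothing of the error of either level.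

Worked on this pair: a move of 0.3 kcal/mol, within the allowance of 1.1 kcal/mol; the cyanomethyl member has the lower barrier at B3LYP/def2-SVP and at B3LYP-D3(BJ)/def2-SVP alike: the order holds.

How often such an estimate holds was counted on some computed cases of the class; for further cases it may hold less often.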